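Start with what sits at the reacting atoms in this drawing: `F[C:2]([CH:6]=[C:5]=[O:9])=[O:7].C[C:4]#[C:8]C>>C[c:4]1[o:7][c:2](F)[cH:6][c:5](=[O:9])[c:8]1C`.

As drawn, from left to right, this step is a [4+2] cycloaddition of an alpha-oxoketene with an alkyne to a 4H-pyran-4-one.

What do you have on the left? The molecule `[O:9]=[C:5]=[CH:6][C:2](=[O:7])F` carries a ketene group and an acyl fluoride group on one carbon, C6, which bears a single hydrogen. C5 is the central carbon of the ketene, and O7 is the carbonyl oxygen of the acyl fluoride, whose carbon C2 holds the fluorine. Its partner, `C[C:4]#[C:8]C`, is an alkyne: the triple bond C4-C8 has a methyl group on each of its carbons. And on the right? The product `Cc1oc(F)cc(=O)c1C` is one six-membered ring of five carbons and one oxygen.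

What is new on that side? Two bonds form: O7-C4, which ties the carbonyl oxygen to one methyl-bearing alkyne carbon, and C5-C8, which ties the central ketene carbon to the other. Which bonds are gone? You will find none that breaks outright; what changes is the order of bonds already there. Write the product with localised bonds and you see it: O7-C2 drops to a single bond, C6-C5 drops to a single bond, and C2-C6 rises to a double bond. The triple bond C4-C8 becomes a double bond.

In this class two molecules become one; both reaction energies are taken between the separate, relaxed molecules of the two sides, the reactant side's energy being taken off the product side's; everything here is at B3LYP-D3(BJ)/def2-SVP in the gas phase, the geometries and harmonic frequencies too; 298.15 K, every species an ideal gas at 1 atm.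

This step's reaction energy: -47.4 kcal/mol in electronic energy, -29.1 kcal/mol in free energy; the correction is +18.3 kcal/mol.

By itself the entropy term is +15.0 kcal/mol: of two molecules' translation and rotation only one molecule's is left in the product; the rest of the correction, +3.3 kcal/mol, is zero-point energy and thermal enthalpy.

For the 22,021 computed steps of whatever class in which two molecules become one, the largest with 28 non-hydrogen atoms, the middle one of the corrections is +18.1 kcal/mol; four in five stay between +16.1 kcal/mol and +19.7 kcal/mol; for a similar step of a class not counted here: add 18.1 kcal/mol to its electronic reaction energy; margin 2.0 kcal/mol. That count is mostly of cycloadditions, though, and a whole class of any kind can lie outside its margin, often at about 15 kcal/mol.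

In this one class 277 steps are counted: median correction +18.8 kcal/mol, four fifths of them between +17.5 kcal/mol and +20.1 kcal/mol; the step told here stands inside that range.

For a further step of the class: add 18.8 kcal/mol to its electronic reaction energy to obtain the one in free energy; margin 1.3 kcal/mol (how far that range reaches from its median); both margins are on the correction between the two kinds of energy, neither on the level's own error.

This step by the coarser rule: -29.3 kcal/mol, against -29.1 kcal/mol from the calculation, a gap of 0.2 kcal/mol, inside that rule's margin of 2.0 kcal/mol.

The class's rule on this step: -47.4 kcal/mol plus 18.8 kcal/mol gives -28.6 kcal/mol, 0.5 kcal/mol from the computed -29.1 kcal/mol, inside the class's margin of 1.3 kcal/mol; the nearer estimate is the coarser one.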